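`CCOc1ccc[c:7]([N:8]=[N+:5]=[N-:2])[n:1]1>>CCOc1ccc[c:7]2[n:8][n:5][n:2][n:1]12`

`c1cc(-c2ccoc2)[n:1][c:7]([N:8]=[N+:5]=[N-:2])c1>>c1cc(-c2ccoc2)[n:1]2[n:2][n:5][n:8][c:7]2c1`

The two reactions drawn here belong to one class: read from left to right, each is an azide-tetrazole ring closure.

In the ethoxy member and the 3-furyl member alike, the reacting unit is the same: a six-membered pyridine ring whose nitrogen is N1, with an azide group on the neighbouring ring carbon C7. The azide is a chain of three nitrogens, attached to C7 through N8, with N5 in the middle and N2 at the free end; N5 carries the formal positive charge and N2 the formal negative one. In both members the end atom N2 bonds to the ring nitrogen N1: N1-N2 forms, and the drawing shows no bond breaking. C7-N8 gains double-bond character in the same step. Each product is bicyclic, with a new five-membered ring of N1, N2, N5, N8 and C7, four nitrogens and one carbon, fused to the six-membered ring at N1 and C7. The one group that is changed stands on the other ring carbon bonded to N1, on the side opposite C7. In the ethoxy member it is an ethoxy group, joined through oxygen; in the 3-furyl member it is a five-membered oxygen ring, joined through carbon. That ring carbon is next to N1, an atom that gains a bond, and the group stays on it in each product, outside the new ring.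

One set of geometries, from B3LYP-D3(BJ)/def2-SVP, serves both levels; a gap is called only where it is larger than 1.0 kcal/mol; either member's barrier starts from the reactant at its lowest located minimum; the numbers compared are electronic energies in the gas phase.

The ethoxy member comes to a barrier of 25.6 kcal/mol at M06-2X/def2-TZVP, the 3-furyl member to one of 22.8 kcal/mol; between the two lies a gap of 2.8 kcal/mol, the 3-furyl member being the lower.

At ωB97M-V/def2-TZVP one finds a barrier of 22.5 kcal/mol for the ethoxy member and of 19.5 kcal/mol for the 3-furyl member; the gap is 3.0 kcal/mol, and the lower barrier is the 3-furyl member's.

Going from M06-2X/def2-TZVP to ωB97M-V/def2-TZVP, the barrier of the ethoxy member moves by -3.1 kcal/mol, that of the 3-furyl member by -3.3 kcal/mol; the gap, the 3-furyl member's barrier less the ethoxy member's, goes from -2.8 kcal/mol to -3.0 kcal/mol: a move of 0.2 kcal/mol.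

Among 447 counted pairs that 391 reactions of the class form, a barrier's move has a median size of 3.5 kcal/mol, a gap's move one of 0.1 kcal/mol, and eight of ten gaps move by no more than 0.1 kcal/mol; of the 62 pairs whose gap is called at M06-2X/def2-TZVP, the order at ωB97M-V/def2-TZVP is the same in 55, the reverse in none and too close to call in 7; this pair is one of those counted.

As for a further pair of this class, the gap at M06-2X/def2-TZVP carries over to ωB97M-V/def2-TZVP as it is, within 0.1 kcal/mol in eight cases of ten; the barriers themselves move at least twice as far: 3.5 kcal/mol in the median against 0.1 kcal/mol; what is counted is what the change of level does to a pair's gap, not the error of either level.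

With 0.2 kcal/mol, the move of this pair's gap lies beyond the allowance of 0.1 kcal/mol; the pair's order holds: the 3-furyl member has the lower barrier at M06-2X/def2-TZVP and at ωB97M-V/def2-TZVP.

How often such an estimate holds was counted on some computed cases of the class; for further cases it may hold less often.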